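A ring of six reacting atoms at the transition state holds every bond change of the reaction `C[C:8](C)=[NH:2].C=C[CH:5]([NH2:3])[CH3:1]>>[H]/[N:3]=[CH:5]/C=C.C[C:8](C)([NH2:2])[CH3:1]`. The bonds that change in this step: a carbon-carbon bond forms, a hydrogen-nitrogen bond forms, a carbon-carbon bond breaks, a hydrogen-nitrogen bond breaks, a carbon-nitrogen single bond becomes a double bond and a carbon-nitrogen double bond becomes a single bond; the members of its class, steps that start from two molecules, drawn from a public data set and recomputed here, share this pattern. For the class it counts which bonds change and which of them share an atom, nothing else in the molecules; no member has more than 10 non-hydrogen atoms. The molecule `C[C:8](C)=[NH:2]` is the imine of acetone: C8 carries two methyl groups and a double bond to N2, and N2 carries one hydrogen. The molecule `C=C[CH:5]([CH3:1])[NH2:3]` is a primary amine: C5 carries one hydrogen, a vinyl group, the methyl carbon C1 and the amino nitrogen N3, and N3 carries two hydrogens, one of them H3. All four species are neutral as drawn. Within the amine, C1-C5 breaks and H3-N3 breaks. Between the two molecules, C8-C1 forms from the imine carbon and the methyl carbon of the amine, and N2-H3 forms from the imine nitrogen and the amino hydrogen. C5-N3 rises to a double bond, and C8-N2 drops to a single bond. In `[H]/[N:3]=[CH:5]/C=C`, C5 now bears one hydrogen and the vinyl group, and N3 bears one hydrogen, at the new carbon-nitrogen double bond. In `C[C:8](C)([CH3:1])[NH2:2]`, which is tert-butylamine, C8 bears three methyl groups, one of them new, and N2 bears two hydrogens. The two barriers told here count from the separated molecules; in this class two molecules meet at the saddle point; all at B3LYP-D3(BJ)/def2-SVP in the gas phase, the geometries and harmonic frequencies too. At absolute zero the vibrations still hold energy, the zero-point energy; its change up to the saddle point corrects the electronic barrier. A correction of -2.1 kcal/mol leads from this step's barrier of 62.0 kcal/mol in electronic energy to 59.9 kcal/mol with zero-point energy. In the 91 steps counted for this class the median correction is -1.6 kcal/mol, four in five from -3.0 kcal/mol to -0.1 kcal/mol; this step's correction lies inside that range. Taking 1.6 kcal/mol off the electronic barrier of each of these steps gave the one with zero-point energy to within 1.5 kcal/mol in at least four cases in five: the margin to keep. Checked on this step itself: 60.4 kcal/mol from the rule, 59.9 kcal/mol from the calculation, a distance of 0.5 kcal/mol, inside the margin. With the geometries unchanged, a better level, ωB97M-V/def2-TZVP, gives this step an electronic barrier of 74.8 kcal/mol.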